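`C=CC[N+:5](=[CH2:4])[O-:2].O=[N+]([O-])[CH:8]=[CH2:6]>>C=CC[N:5]1[CH2:4][C@H:8]([N+](=O)[O-])[CH2:6][O:2]1`

`C=CC[N+:5](=[CH2:4])[O-:2].C1CC1[CH:8]=[CH2:6]>>C=CC[N:5]1[CH2:4][C@H:8](C2CC2)[CH2:6][O:2]1`

Taken from left to right as drawn, each of the two reactions is a 1,3-dipolar cycloaddition of a nitrone to an alkene.

The single change between the two structures is the group on C8: a nitro group in the nitro member, a cyclopropyl group in the cyclopropyl member. In each member the left-hand side holds two separate molecules. One is the same nitrone in both: its methylene carbon C4 is doubly bonded to N5, which bears a formal positive charge, an allyl group and O2, and O2 bears a formal negative charge. The other is an alkene with the double bond C8-C6, in which C6 is a methylene end and C8 carries the group. The right-hand side of each member is one molecule, a five-membered ring of the atoms N5, C4, C8, C6 and O2, in that order. Two bonds form, C4-C8 and O2-C6. C4-N5 drops to a single bond, and C8-C6 drops to a single bond. The formal charges on N5 and O2 are gone. The changed group sits directly on an atom whose bonds change, on both sides: on the left-hand side it is attached to the alkene carbon C8, on the right-hand side to the same atom, now the ring carbon between C4 and C6.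

A reaction energy is, for both members, the difference between the separate, relaxed molecules of the two sides, left-hand side subtracted from right-hand side; what is compared throughout is the electronic reaction energy in the gas phase; structures are not part of the comparison: reactants and products are those optimised at B3LYP-D3(BJ)/def2-SVP for both levels; a difference of 1.0 kcal/mol or less is too close to call; above that, the lower reaction energy is the more negative or less positive one. For the reaction energy at M06-2X/def2-TZVP the calculation returns -36.1 kcal/mol for the nitro member and -32.0 kcal/mol for the cyclopropyl member; the difference comes to 4.1 kcal/mol, and the lower value belongs to the nitro member. At ωB97M-V/def2-TZVP, -36.7 kcal/mol is computed as the reaction energy of the nitro member, -33.3 kcal/mol as that of the cyclopropyl member; the two differ by 3.4 kcal/mol, with the nitro member the lower. On paper, the cyclopropyl member's reaction forwards and the nitro member's backwards add up to an exchange, whose energy is the cyclopropyl member's reaction energy less the nitro member's. The nitro member's reaction energy shifts by -0.6 kcal/mol between M06-2X/def2-TZVP and ωB97M-V/def2-TZVP; the cyclopropyl member's shifts by -1.3 kcal/mol; with its sign, the difference is +4.1 kcal/mol before and +3.4 kcal/mol after the change, 0.7 kcal/mol apart. In this class, where 534 pairs of 643 reactions are counted, by size, reaction energies shift by 1.7 kcal/mol in the median and differences change by 0.3 kcal/mol; eight in ten differences change by no more than 0.6 kcal/mol; a lower member is named at M06-2X/def2-TZVP in 381 pairs; at ωB97M-V/def2-TZVP that member stays lower in 357, gives way in none, and the call is too close in 24; the pairs counted for the class include this pair. On a further pair from this class, no correction is applied: the difference at M06-2X/def2-TZVP is taken over at ωB97M-V/def2-TZVP, and eight times out of ten that misses by 0.6 kcal/mol or less; the lower member stays the lower in 357 of 381 pairs that can be ranked; one reaction energy alone shifts by 1.7 kcal/mol in the median, at least double the 0.3 kcal/mol of a difference; what is measured is the change of level, not the error of either level. The rule, applied to this pair, misses by 0.7 kcal/mol, outside the 0.6 kcal/mol allowed; at M06-2X/def2-TZVP as at ωB97M-V/def2-TZVP, the lower reaction energy belongs to the nitro member.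

How often such an estimate holds was counted on some computed cases of the class; for further cases it may hold less often.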